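Reading `CC(=O)c1ccc([C:7]#[N+:5][CH-:2][C:9](C)=[CH2:1])cc1>>CC(=O)c1ccc([C:7]2=[N:5][CH:2]=[C:9](C)[CH2:1]2)cc1` for the bonds to be made and broken, C7-C1 is the one to make, and no bond is drawn as broken. The step drawn here, read from left to right, is a 1,5-electrocyclisation of a C-vinyl nitrile ylide.

The starting molecule is an open chain with two reactive ends. At one end stands C7, joined by a triple bond to N5, and C7 carries a benzene ring with an acetyl group in the para position. N5 bears a formal plus charge and is singly bonded to C2, a carbon with one hydrogen and a formal minus charge. C2 is singly bonded to C9, which carries a methyl group and a double bond to C1, the methylene end of the chain. C7 and C1 are the two ends that meet, with N5, C2 and C9 lying between them.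

In the same step, C7-N5 goes from triple to double, C9-C1 drops to a single bond and C2-C9 rises to a double bond. What is new in the product is a five-membered ring of four carbons and one nitrogen, closed by C7-C1, and the formal charges are gone. C7 now bears bonds to N5, C1 and the benzene ring, and C1 is a ring methylene between C7 and C9.

Gas phase, electronic energies, barriers from the reactant at its lowest located minimum; the geometries come from B3LYP-D3(BJ)/def2-SVP. This step's barrier is 13.8 kcal/mol at B3LYP/def2-SVP and 12.7 kcal/mol at B3LYP-D3(BJ)/def2-SVP: it moves by -1.1 kcal/mol. In its class, 73 steps computed alike, the same change comes to -0.8 kcal/mol in the median and to between -1.5 kcal/mol and -0.2 kcal/mol in eight of ten: this step lies inside that span. With the median of the class added, the barrier at B3LYP/def2-SVP met the one at B3LYP-D3(BJ)/def2-SVP within 0.7 kcal/mol in eight of ten or more of the counted steps; the same sum and allowance serve for a next step computed alike. Taken as it is, this step's barrier at B3LYP/def2-SVP misses the one at B3LYP-D3(BJ)/def2-SVP by 1.1 kcal/mol; with the median added it reads 13.0 kcal/mol and misses by 0.3 kcal/mol: within the allowance. This step belongs to the 73 steps counted.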